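`COc1ccc([C:10](=[O:3])[CH:4]=[C:8]=[O:1])cc1.C[C:9]#[CH:2]`

Start with what you can read off the two molecules as drawn. In the larger one, three carbons form a chain. C10 carries a methoxyphenyl group, with the methoxy group para to C10, and it is double-bonded to the carbonyl oxygen O3. Next to it stands C4, which carries one hydrogen and is double-bonded to C8. C8 is the ketene carbon, with O1 double-bonded to it. The smaller molecule is an alkyne: C9 carries a methyl group, C2 carries a hydrogen, and the two are joined by a triple bond. Written out with its labels, the reaction is `COc1ccc([C:10](=[O:3])[CH:4]=[C:8]=[O:1])cc1.C[C:9]#[CH:2]>>COc1ccc(-[c:10]2[o:3][c:9](C)[cH:2][c:8](=[O:1])[cH:4]2)cc1`.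

The step drawn here, read from left to right, is a [4+2] cycloaddition of an alpha-oxoketene with an alkyne to a 4H-pyran-4-one.

Which atoms take part? From the ketene you count four, O3, C10, C4 and C8, and from the alkyne you count two, C9 and C2. O1 lies outside this set and remains on C8 as a carbonyl oxygen.

Which bonds form? Two do. O3-C9 joins the carbonyl oxygen to the alkyne carbon with the methyl group. C8-C2 joins the ketene carbon to the alkyne carbon with the hydrogen.

And what becomes of the bonds already there? O3-C10 drops to a single bond, and so does C4-C8. C10-C4 rises to a double bond. C9-C2 drops from a triple to a double bond.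

What is new in the product? It has a six-membered ring of five carbons and one oxygen. O3 links C10, which keeps the methoxyphenyl group, to C9, which keeps the methyl group.

Electronic energies in the gas phase, barriers from the separated molecules; both levels on geometries from B3LYP-D3(BJ)/def2-SVP.

This step's barrier reads 18.2 kcal/mol at B3LYP/def2-SVP and 12.7 kcal/mol at B3LYP-D3(BJ)/def2-SVP, a move by -5.5 kcal/mol.

Its class, 47 steps computed alike, has a median of -5.9 kcal/mol for that change, with eight of ten from -7.9 kcal/mol to -5.5 kcal/mol: this step lies at the upper edge of that span.

What to allow for on a next step of this class computed alike: 2.0 kcal/mol around the barrier at B3LYP/def2-SVP with the class's median added, as in eight of ten or more of these steps.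

For this step the sum is 12.3 kcal/mol and the barrier at B3LYP-D3(BJ)/def2-SVP 12.7 kcal/mol: 0.4 kcal/mol apart, within the allowance. B3LYP-D3(BJ)/def2-SVP puts this step's barrier too low: on the same geometries ωB97M-V/def2-TZVP gives 20.4 kcal/mol.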